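`O=c1o[cH:4][c:2](-c2ccccc2)[cH:7][cH:3]1.Cl[C:6]#[CH:5]>>O=C1O[C@H:4]2[C:2](c3ccccc3)=[CH:7][C@@H:3]1[C:6](Cl)=[CH:5]2`

`O=c1o[cH:4][c:2](-c2ccccc2)[cH:7][cH:3]1.FC(F)(F)[C:6]#[CH:5]>>O=C1O[C@@H:4]2[C:2](c3ccccc3)=[CH:7][C@H:3]1[C:6](C(F)(F)F)=[CH:5]2`

The two reactions drawn here belong to one class: read from left to right, each is a Diels-Alder reaction of a 2-pyrone with an alkyne.

The chloro member and the trifluoromethyl member start from the same pyrone. It is a six-membered ring with one ring oxygen and a carbonyl group beside that oxygen. Going round from the ring oxygen, the carbons read C4, C2, C7, C3, then the carbonyl carbon, and a phenyl group stands on C2. The partner in each member is a terminal alkyne, with hydrogen on C5 and the substituent on C6.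

In both members, two bonds form: C3-C6 and C4-C5. No bond breaks as drawn. In the pyrone ring, C3-C7 drops to a single bond, C2-C4 drops to a single bond, and C7-C2 rises to a double bond. C6-C5 goes from a triple bond to a double bond.

The one change is on the alkyne: the chloro member has a chlorine atom on C6, and the trifluoromethyl member has a trifluoromethyl group there. Either way, the group stands directly on an atom that gains a bond.

Each product is a bridged cyclic ester. C3 and C4 are the bridgehead atoms, linked through the carbonyl carbon and ring oxygen, through C7 and C2, and through C6 and C5. The varied group stays on C6, an alkene carbon bonded to C3.

Electronic energy and the level B3LYP-D3(BJ)/def2-SVP hold for every barrier here; the zero of both barriers is the separated molecules; two barriers that lie 1.0 kcal/mol or less apart count as too close to call; each structure is the one optimised in the gas phase, and the solvent model is laid on it by a single point.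

In the gas phase, the chloro member has a barrier of 18.1 kcal/mol and the trifluoromethyl member one of 14.9 kcal/mol; between the two lies a gap of 3.2 kcal/mol, the trifluoromethyl member being the lower.

The chloro member comes to a barrier of 18.3 kcal/mol in a conductor-like polarizable continuum model of toluene, the trifluoromethyl member to one of 14.8 kcal/mol: the trifluoromethyl member has the lower one, by 3.5 kcal/mol.

The barriers move by +0.2 kcal/mol for the chloro member and by -0.1 kcal/mol for the trifluoromethyl member between the gas phase and the conductor-like model of toluene; the gap, the trifluoromethyl member's barrier less the chloro member's, goes from -3.2 kcal/mol to -3.5 kcal/mol: a move of 0.3 kcal/mol.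

Among 533 counted pairs that 315 reactions of the class form, the median size of a barrier's move is 0.7 kcal/mol, that of a gap's move 0.2 kcal/mol; 0.5 kcal/mol or less holds for eight of ten gaps; the order that is called in the gas phase, in 344 pairs, stands in the conductor-like model of toluene in 320, is turned round in none and is too close to call in 24; the count holds this pair too.

Should a further pair of this class come up, the gap in the conductor-like model of toluene is usually found within 0.5 kcal/mol of the gap in the gas phase; the barriers themselves move at least twice as far: 0.7 kcal/mol in the median against 0.2 kcal/mol; the 0.5 kcal/mol comes from the spread of the gaps' moves and holds nothing of the error of the continuum model.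

With 0.3 kcal/mol, the move of this pair's gap lies within the 0.5 kcal/mol that eight of ten keep; the trifluoromethyl member has the lower barrier in the gas phase and in the conductor-like model of toluene alike: the order holds.

How often such an estimate holds was counted on some computed cases of the class; for further cases it may hold less often.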